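`[H]/[N:3]=[O+:9]\[CH-:7]C(=C)C.C[CH:4]=O`

Two bonds form in this step, C7-H4 and N3-C4, and one breaks, C4-H4. The starting molecules are `[H]/[N:3]=[O+:9]\[CH-:7]C(=C)C` and the aldehyde `C[CH:4]=O`. The hydrogen H4 sits on the carbonyl carbon C4 of the aldehyde, and it has to end up on C7, the carbon that carries the formal minus charge. C7 is bonded to O9, which carries the formal plus charge, and O9 is double-bonded to N3 as drawn. In the product `C=C(C)[CH2:7][O:9][NH:3][C:4](C)=O` both formal charges are gone: C7 now carries two hydrogens and O9, N3 sits between O9 and C4, and C4 keeps its methyl group and its carbonyl oxygen.

That saddle point and the minima on both sides were optimised at B3LYP-D3(BJ)/def2-SVP, in the gas phase; every other level in this account is a single point on those geometries. Two questions stand open. How high is the barrier of this step? And how far does that number differ from level to level on the same structures? I want each barrier with the name of its level attached.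

One convention comes first: barriers are counted from the separated molecules; unless something else is named they are given in electronic energy, in the gas phase, at B3LYP-D3(BJ)/def2-SVP. On that footing the step costs a 15.5 kcal/mol barrier in electronic energy above the separated molecules at B3LYP-D3(BJ)/def2-SVP in the gas phase. Taking the remaining levels name by name, the calculation then arrives at a 22.0 kcal/mol barrier in electronic energy above the separated molecules at B3LYP/def2-SVP//B3LYP-D3(BJ)/def2-SVP in the gas phase. Moving on to a different name, the same structures carry a 17.7 kcal/mol barrier in electronic energy above the separated molecules at M06-2X/def2-TZVP//B3LYP-D3(BJ)/def2-SVP in the gas phase. The remaining level assigns the step a 15.9 kcal/mol barrier in electronic energy above the separated molecules at ωB97M-V/def2-TZVP//B3LYP-D3(BJ)/def2-SVP in the gas phase.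

With all four barriers on the page, I turn to the differences against the level at which the geometry was found, in the same order. First, in electronic energy in the gas phase, the change from B3LYP-D3(BJ)/def2-SVP to B3LYP/def2-SVP//B3LYP-D3(BJ)/def2-SVP raises the barrier, counted from the separated molecules, by 6.5 kcal/mol. Then, in electronic energy in the gas phase, the change from B3LYP-D3(BJ)/def2-SVP to M06-2X/def2-TZVP//B3LYP-D3(BJ)/def2-SVP raises the barrier, counted from the separated molecules, by 2.2 kcal/mol. And for the remaining level, in electronic energy in the gas phase, the change from B3LYP-D3(BJ)/def2-SVP to ωB97M-V/def2-TZVP//B3LYP-D3(BJ)/def2-SVP moves the barrier, counted from the separated molecules, by 0.4 kcal/mol, which counts as about the same.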